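`C[SiH:3](C)[O:5]/[CH:9]=[CH:1]\[CH:6]=[N:8]\C1OCCO1`

N8-Si3 has to form and O5-Si3 has to break in this reaction: `C[SiH:3](C)[O:5]/[CH:9]=[CH:1]\[CH:6]=[N:8]\C1OCCO1>>C[SiH:3](C)[N:8](C1OCCO1)/[CH:6]=[CH:1]\[CH:9]=[O:5]`. As drawn, from left to right, this step is a 1,5-shift of a silyl group from oxygen to nitrogen. In the reactant, Si3 is bonded to O5, O5 to C9, C9 to C1, C1 to C6 and C6 to N8. Beyond O5, Si3 carries two methyl groups and one hydrogen, and these three substituents remain on silicon in the product as drawn. O5 has two single bonds, one to Si3 and one to C9. C9 carries one hydrogen and is joined to C1 by a double bond, and O5 and C6 are drawn on the same side of that double bond. C1 and C6 each carry one hydrogen and are linked by a single bond. C6 is joined to N8 by a double bond, which makes this end of the chain an imine. The remaining bond of N8 goes to a carbon of a five-membered ring built from three carbons and two oxygens. That ring carbon lies between the two ring oxygens and carries one hydrogen. The ring stands on N8 in both structures, and none of its bonds is among those that change. Four bonds of the chain change alongside N8-Si3 and O5-Si3. C6-C1 rises to a double bond. C9-O5 rises to a double bond. N8-C6 drops to a single bond. C1-C9 drops to a single bond. The product is an aldehyde at C9, where O5 is now bonded to C9 alone. N8 now bears three single bonds, to Si3, to C6 and to the ring carbon. N8 and C9 are drawn on the same side of the new double bond. Counted from the reactant at its lowest located minimum; in this class one molecule passes through the saddle point; all at B3LYP-D3(BJ)/def2-SVP, geometries and harmonic frequencies too, as an ideal gas at 298.15 K and 1 atm. A Gibbs free energy of activation adds to the electronic barrier the changes in zero-point energy, thermal enthalpy and, times minus the temperature, entropy. This reaction's barrier: 5.1 kcal/mol in electronic energy, 7.8 kcal/mol in free energy; the correction is +2.7 kcal/mol. One molecule keeps its translation and nearly all its rotation: the entropy term alone comes to +3.2 kcal/mol. Over 46 counted reactions of the class: a median of +2.3 kcal/mol, +1.7 kcal/mol to +3.6 kcal/mol for four in five; here it lies inside that range. A margin of 1.3 kcal/mol around the electronic barrier plus 2.3 kcal/mol took in at least four in five of these reactions: keep it for a further reaction. 5.1 kcal/mol plus 2.3 kcal/mol makes 7.4 kcal/mol; computed: 7.8 kcal/mol; the gap, 0.4 kcal/mol, lies inside the margin.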